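The 3-furyl member: `[CH3:9][OH:5].C[C@H](c1ccoc1)[CH:7]=[O:8]>>[CH2:9]=[O:5].C[C@H](c1ccoc1)[CH2:7][OH:8]`. The propyl member: `[CH3:9][OH:5].CCC[C@@H](C)[CH:7]=[O:8]>>[CH2:9]=[O:5].CCC[C@@H](C)[CH2:7][OH:8]`. Read from left to right, both reactions drawn here are of one class: each is an uncatalysed transfer of two hydrogens from an alcohol to a carbonyl group.

The single change between the two structures is one group on the aldehyde: the 3-furyl member carries a 3-furyl ring, a five-membered ring of four carbons and one oxygen, and the propyl member carries a straight chain of three carbons. In both members that group stands on the carbon next to C7, and this carbon also bears a methyl group and one hydrogen. It is a stereocentre in both aldehydes, and it gains and loses no bond. Neither the ring nor the chain holds a reacting atom. The other molecule in both reactions is methanol, in which C9 bears H9 and O5 bears H5. C7 and O8 make up the carbonyl group of the aldehyde. Two bonds form, H9-C7 and H5-O8, and two bonds break, H9-C9 and O5-H5. C7-O8 drops to a single bond, and C9-O5 rises to a double bond. Methanol ends as formaldehyde. The aldehyde of the 3-furyl member ends as the primary alcohol bearing the 3-furyl ring, and that of the propyl member as the primary alcohol bearing the propyl chain.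

A barrier means, for both members, the height above the separated molecules; all barriers here come from one level, B3LYP-D3(BJ)/def2-SVP, in the gas phase; both kinds of energy are asked on one set of geometries, optimised at B3LYP-D3(BJ)/def2-SVP, with the harmonic frequencies from there; gaps of 1.0 kcal/mol or less are left uncalled; a free energy here means 298.15 K and an ideal gas at 1 atm for every molecule; two freely moving molecules have become one body at the saddle point, which trades translation and rotation for vibration, and the free energy counts this trade where the electronic energy does not. In electronic energy the calculation gives 20.9 kcal/mol for the 3-furyl member and 22.2 kcal/mol for the propyl member, a gap of 1.3 kcal/mol with the 3-furyl member as the lower. In free energy the barrier is 30.9 kcal/mol for the 3-furyl member and 31.5 kcal/mol for the propyl member: the two lie 0.6 kcal/mol apart, too close to call. Going from electronic energy to free energy, the barrier of the 3-furyl member moves by +10.0 kcal/mol, that of the propyl member by +9.3 kcal/mol; taken as the propyl member's barrier less the 3-furyl member's, the gap is +1.3 kcal/mol in electronic energy and +0.6 kcal/mol in free energy, a move of 0.7 kcal/mol. Taking the counted pairs of the class together, 250 pairs of 226 reactions, the sizes of the moves have these medians: 9.8 kcal/mol for a barrier, 0.5 kcal/mol for a gap; for eight of ten gaps the move is 0.9 kcal/mol or less; counted over the 136 pairs whose gap is called in electronic energy: the same order in free energy in 110, the other order in none, too close to call in 26; the count holds this pair too. As for a further pair of this class, the gap in free energy is usually found within 0.9 kcal/mol of the gap in electronic energy; against a gap's 0.5 kcal/mol, a barrier's own median move is 9.8 kcal/mol: twice as much or more; these numbers leave aside how near the harmonic treatment comes to the truth. The gap of this pair moves by 0.7 kcal/mol, which lies within the 0.9 kcal/mol of eight in ten; the order of the two is called in electronic energy and too close to call in free energy.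

How often such an estimate holds was counted on some computed cases of the class; for further cases it may hold less often.

Outside that comparison, on the same geometries, the more reliable ωB97M-V/def2-TZVP gives electronic barriers of 29.8 kcal/mol for the 3-furyl member and 30.8 kcal/mol for the propyl member.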